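`COC(=O)O[C:7]1=[CH:3][CH:4]=[CH:9][C@:5]1(C)[CH:1]=O`

A: One bond to make, C1-C7, and one to break, C1-C5, in this step: `COC(=O)O[C:7]1=[CH:3][CH:4]=[CH:9][C@:5]1(C)[CH:1]=O>>COC(=O)O[C@@:7]1([CH:1]=O)[CH:3]=[CH:4][CH:9]=[C:5]1C`.

B: Where do those atoms stand in the ring?

A: The ring has five carbons: C7, C3, C4, C9 and C5. C5 carries the methyl group and the formyl group, whose carbon is C1. C7 carries the oxygen of the methyl carbonate. C5 and C7 are neighbours in the ring, so the formyl group has to pass from one ring carbon to the next.

B: And the ring bonds?

A: In the drawing, C7-C3 drops to a single bond and C4-C9 drops to a single bond, while C3-C4 rises to a double bond and C5-C9 rises to a double bond.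

A: The step drawn here, read from left to right, is a [1,5]-sigmatropic shift of an acyl group around a cyclopentadiene ring.

B: What height does the saddle point have, and how far does that number differ from level to level? And what lies between the two ends of the step?

A: Start with the geometries. The level is B3LYP-D3(BJ)/def2-SVP in the gas phase, the energies are given in electronic energy and a barrier is counted from the reactant at its lowest located minimum, unless something else is named. The saddle point and the minima on both sides were optimised at that level, and every other level here is a single point on those geometries. The calculation assigns the step a barrier of 15.2 kcal/mol above the reactant at its lowest located minimum, in electronic energy at B3LYP-D3(BJ)/def2-SVP in the gas phase.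

B: What does the same functional give with another basis set?

A: The step then has a barrier of 14.9 kcal/mol above the reactant at its lowest located minimum, in electronic energy at B3LYP-D3(BJ)/6-31G(d)//B3LYP-D3(BJ)/def2-SVP in the gas phase.

B: And another functional on the original basis set?

A: For that case the step has a barrier of 16.6 kcal/mol above the reactant at its lowest located minimum, in electronic energy at ωB97X-D/def2-SVP//B3LYP-D3(BJ)/def2-SVP in the gas phase.

B: What about a third functional, with a third basis set?

A: There the step carries a barrier of 14.5 kcal/mol above the reactant at its lowest located minimum, in electronic energy at M06-2X/6-311+G(d,p)//B3LYP-D3(BJ)/def2-SVP in the gas phase.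

B: Now the reaction energies, in the same order. What does the geometry's own level give?

A: The step comes with a reaction energy that comes to 1.0 kcal/mol between the reactant and the product, each at its lowest located minimum, in electronic energy at B3LYP-D3(BJ)/def2-SVP in the gas phase. The other basis set gives a reaction energy that comes to 0.3 kcal/mol between the reactant and the product, each at its lowest located minimum, in electronic energy at B3LYP-D3(BJ)/6-31G(d)//B3LYP-D3(BJ)/def2-SVP in the gas phase. The second functional gives a reaction energy that comes to 1.5 kcal/mol between the reactant and the product, each at its lowest located minimum, in electronic energy at ωB97X-D/def2-SVP//B3LYP-D3(BJ)/def2-SVP in the gas phase. The third gives a reaction energy that comes to 0.7 kcal/mol between the reactant and the product, each at its lowest located minimum, in electronic energy at M06-2X/6-311+G(d,p)//B3LYP-D3(BJ)/def2-SVP in the gas phase.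

B: Back to the barrier. How far does each single point stand from the geometry's own level, starting with the change of basis set?

A: Going from B3LYP-D3(BJ)/def2-SVP to B3LYP-D3(BJ)/6-31G(d)//B3LYP-D3(BJ)/def2-SVP, in electronic energy in the gas phase, moves the barrier, counted from the reactant at its lowest located minimum, by 0.3 kcal/mol: the two values count as about the same.

B: And the second functional?

A: Going from B3LYP-D3(BJ)/def2-SVP to ωB97X-D/def2-SVP//B3LYP-D3(BJ)/def2-SVP, in electronic energy in the gas phase, raises the barrier, counted from the reactant at its lowest located minimum, by 1.4 kcal/mol.

B: And the third?

A: Going from B3LYP-D3(BJ)/def2-SVP to M06-2X/6-311+G(d,p)//B3LYP-D3(BJ)/def2-SVP, in electronic energy in the gas phase, moves the barrier, counted from the reactant at its lowest located minimum, by 0.7 kcal/mol: the two values count as about the same.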